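The forecaster's first thought on seeing `C[CH2:7][C@@H:9](C)[O:8][CH3:4]` go to `C[CH3:7]` and `C[CH:9]=[O+:8][CH2-:4]` was of a hydrogen transfer coupled to a carbon-carbon cleavage. As drawn, the ethyl group leaves C9 through its carbon C7 and picks up H4 from the methoxy carbon C4. What stays behind carries a formal negative charge on C4 and a formal positive charge on O8.

The forecaster judged that charge-separated product to be the decisive feature. It reasoned that such a species should be a poor resting point, so that the reaction should cost a great deal of energy and the barrier should sit above the reaction energy. The forecaster thought that the carbon-carbon bond to be cleaved was an ordinary one that would get no help from conjugation. It reasoned further that the methoxy hydrogen should not be acidic and that the geometry of the transfer would be awkward. The barrier was therefore expected to come close to the cost of simply pulling a carbon-carbon bond apart.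

For the geometry, the forecaster argued from the costly products that the transition state should look like them. C7-C9 was expected to be essentially gone there, and C7-H4 was expected to be largely made. The hydrogen should then sit nearer to C7 than to C4, and the forecaster concluded that the saddle point would be late.

Now the calculation, geometry to begin with. In the reactant minimum I note C7-C9 measuring 1.53 Å at the reactant end of the path and C4-H4 measuring 1.11 Å. The optimised saddle point has C7-C9 measuring 2.46 Å at the transition state. On this carbon-carbon distance, the forecast of 2.35 Å for C7-C9 came out 0.11 Å too short, which counts as a hit. The bond that takes up the hydrogen comes next, with C7-H4 measuring 1.36 Å. The forecast of 1.30 Å for C7-H4 came out 0.06 Å too short, which counts as a hit. For the two sides of the hydrogen, C4-H4 at the transition state, 1.42 Å, is longer than C7-H4, 1.36 Å. The mode that leads over the saddle has a single imaginary frequency of 1428i cm-1; of the stretching of the three forming and breaking bonds in the imaginary mode, C7-H4 makes up 53%, and of the stretching of the three forming and breaking bonds in the imaginary mode, C7-C9 makes up 0%.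

How far have the bonds come? A note on definitions: charges are IAO charges and bond orders are Wiberg bond orders in the IAO basis, at B3LYP-D3(BJ)/def2-SVP. By that count C7-H4 has made 53% of its change in bond order at the transition state, C4-H4 has made 53% of its change in bond order and C7-C9 has made 67% of its change in bond order. Over the set, on average the three forming and breaking bonds stand at 58% of their change in bond order. The link to oxygen shows a C9-O8 bond order of 1.26. As to where the saddle point lies on the path, the blind forecast that the transition state would be late does not hold: the saddle point is central.

Charges, for later reference: the computed values are C7 with a charge of -0.23 e at the reactant end of the path and C7 with a charge of -0.39 e at the transition state. For the methoxy carbon they are C4 with a charge of -0.16 e at the reactant end of the path and C4 with a charge of -0.25 e at the transition state.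

Energies come at the end. Convention for these notes: what follows is electronic energy at ωB97M-V/def2-TZVP on geometries from B3LYP-D3(BJ)/def2-SVP in the gas phase wherever nothing else is named, with each barrier counted from the minimum at the reactant end of the path. From end to end the calculation finds a 77.8 kcal/mol reaction energy in electronic energy between the minima at the two ends of the path at ωB97M-V/def2-TZVP//B3LYP-D3(BJ)/def2-SVP in the gas phase. The climb to the saddle point comes out as a barrier of 97.4 kcal/mol in electronic energy above the minimum at the reactant end of the path at ωB97M-V/def2-TZVP//B3LYP-D3(BJ)/def2-SVP in the gas phase. Set against that number, the blind forecast of 88.0 kcal/mol for the barrier in electronic energy above the minimum at the reactant end of the path at ωB97M-V/def2-TZVP//B3LYP-D3(BJ)/def2-SVP in the gas phase came out 9.4 kcal/mol too low.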